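A: Start with the groups, in the reaction as drawn: `C/[CH:9]=[CH:3]\[CH2:2][O:8]/[CH:4]=[CH:7]/c1cccc(Cl)c1>>C[C@H:9]([CH:3]=[CH2:2])[C@@H:7](c1cccc(Cl)c1)[CH:4]=[O:8]`. C7 bears an aryl ring with a chlorine on it, C9 bears a methyl group, and O8 joins C2 to C4.

B: Which bonds change?

A: C7-C9 forms and O8-C2 breaks. C4-O8 rises to a double bond, C2-C3 rises to a double bond, C7-C4 drops to a single bond and C3-C9 drops to a single bond. At the transition state the reacting atoms form a ring of six atoms, in a chair.

A: As drawn, from left to right, this step is a Claisen-type [3,3]-sigmatropic rearrangement of an allyl vinyl or allyl aryl ether, sulfide or amine.

B: What would one expect for the barrier from these structures?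

A: The forecaster reasoned that the aryl group on C7 would conjugate with radical-like character at that end. It thought the methyl group on C9 would donate weakly at the other end. The forecaster thought the chlorine too distant to change much. It expected the cis methyl group to cost a little. The forecaster expected a barrier somewhat below that of the unsubstituted parent ether.

B: And the energy of the whole step?

A: The forecaster judged the step clearly exothermic. It reasoned that the new carbonyl would outweigh the lost conjugation between the styryl alkene and the ring.

B: So how high is the saddle point?

A: For all that follows, here the level is ωB97M-V/def2-TZVP//B3LYP-D3(BJ)/def2-SVP in the gas phase, energies are told in electronic energy and a barrier is measured from the reactant at its lowest located minimum, save where something else is named. The climb comes out as a barrier that comes to 30.9 kcal/mol above the reactant at its lowest located minimum, in electronic energy at ωB97M-V/def2-TZVP//B3LYP-D3(BJ)/def2-SVP in the gas phase. On the height of that climb, the blind forecast of 27.5 kcal/mol for the barrier in electronic energy above the reactant at its lowest located minimum at ωB97M-V/def2-TZVP//B3LYP-D3(BJ)/def2-SVP in the gas phase came out 3.4 kcal/mol too low.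

B: What happens as we change the kind of energy?

A: The next step up the ladder is a barrier that comes to 29.4 kcal/mol above the reactant at its lowest located minimum, in electronic energy with zero-point energy at ωB97M-V/def2-TZVP//B3LYP-D3(BJ)/def2-SVP in the gas phase. Then comes a barrier that comes to 28.9 kcal/mol above the reactant at its lowest located minimum, in enthalpy at ωB97M-V/def2-TZVP//B3LYP-D3(BJ)/def2-SVP in the gas phase. The harmonic treatment ends at a barrier that comes to 31.5 kcal/mol above the reactant at its lowest located minimum, in free energy (harmonic, 1 atm) at ωB97M-V/def2-TZVP//B3LYP-D3(BJ)/def2-SVP in the gas phase.

B: And the soft vibrations?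

A: In the treatment after Grimme, each vibration's entropy lies between that of a harmonic oscillator and that of a free rotor, the softer the vibration the closer to the rotor, while zero-point energy and enthalpy stay harmonic. With it the calculation has a barrier that comes to 30.6 kcal/mol above the reactant at its lowest located minimum, in free energy (low modes after Grimme, 1 atm) at ωB97M-V/def2-TZVP//B3LYP-D3(BJ)/def2-SVP in the gas phase.

B: What about the standard state?

A: The change of standard state brings a barrier that comes to 31.5 kcal/mol above the reactant at its lowest located minimum, in free energy (harmonic, 1 M) at ωB97M-V/def2-TZVP//B3LYP-D3(BJ)/def2-SVP in the gas phase. Its counterpart is a barrier that comes to 30.6 kcal/mol above the reactant at its lowest located minimum, in free energy (low modes after Grimme, 1 M) at ωB97M-V/def2-TZVP//B3LYP-D3(BJ)/def2-SVP in the gas phase.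

B: Does the count depend on where it starts?

A: Taken from a second zero, the path shows a barrier that comes to 30.2 kcal/mol above the minimum at the reactant end of the path, in electronic energy at ωB97M-V/def2-TZVP//B3LYP-D3(BJ)/def2-SVP in the gas phase.

B: Where does the step lead?

A: The path ends at a reaction energy that comes to -12.1 kcal/mol between the minima at the two ends of the path, in electronic energy at ωB97M-V/def2-TZVP//B3LYP-D3(BJ)/def2-SVP in the gas phase. The geometry's own method has a reaction energy that comes to -8.7 kcal/mol between the minima at the two ends of the path, in electronic energy at B3LYP-D3(BJ)/def2-SVP in the gas phase. The calculation also has a reaction energy that comes to -15.1 kcal/mol between the reactant and the product, each at its lowest located minimum, in electronic energy at ωB97M-V/def2-TZVP//B3LYP-D3(BJ)/def2-SVP in the gas phase. The blind forecast of -17.0 kcal/mol for the reaction energy in electronic energy between the reactant and the product, each at its lowest located minimum at ωB97M-V/def2-TZVP//B3LYP-D3(BJ)/def2-SVP in the gas phase came out 1.9 kcal/mol too low, which counts as a hit.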